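`C[SiH2:7][CH2:1]/[CH:3]=[CH:4]/c1ccc(F)cc1>>C[SiH2:7][C@H:4](c1ccc(F)cc1)[CH:3]=[CH2:1]`

`CC/[CH:4]=[CH:3]/[CH2:1][SiH2:7]C>>CC[C@@H:4]([CH:3]=[CH2:1])[SiH2:7]C`

One class holds both reactions shown: taken from left to right as drawn, either one is a 1,3-silyl shift of an allylsilane.

The single change between the two reactions is the group on C4: a 4-fluorophenyl ring in the 4-fluorophenyl member, an ethyl group in the ethyl member. On the left-hand side of each reaction stands an allylsilane: silicon atom Si7, which carries a methyl group, is bonded to the methylene carbon C1; C1 is bonded to C3; and C3 and C4 are joined by a double bond. On the right-hand side stands an isomer in which Si7 is bonded to C4, and C4 also carries an alkene unit with C1 as its terminal methylene carbon. In both members the right-hand side has the new Si7-C4 bond, and the Si7-C1 bond is gone. C1-C3 rises to a double bond, and C3-C4 drops to a single bond. The changed group stands on C4 on both sides, so it sits directly on an atom whose bonds change. It is attached there through a ring carbon in the 4-fluorophenyl member, with the fluorine further off at the para position, and through a methylene carbon in the ethyl member.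

Right-hand side less left-hand side, taken between the reactant and the product, each at its lowest located minimum: that is either member's reaction energy; only the medium changes; the reaction energies stay electronic and at B3LYP-D3(BJ)/def2-SVP; reactants and products keep their gas-phase structures, and the solvent model is applied to these in a single-point calculation; lower means further towards the negative; at 1.0 kcal/mol or less apart, two reaction energies are too close to call.

For the reaction energy in the gas phase the calculation returns 6.2 kcal/mol for the 4-fluorophenyl member and 3.0 kcal/mol for the ethyl member: the ethyl member is lower in reaction energy by 3.2 kcal/mol.

In a conductor-like polarizable continuum model of acetonitrile the 4-fluorophenyl member shows a reaction energy of 6.1 kcal/mol, the ethyl member one of 3.0 kcal/mol; the ethyl member's reaction energy is the lower of the two, by 3.1 kcal/mol.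

The difference, the ethyl member's reaction energy less the 4-fluorophenyl member's, is what a formal exchange would cost or give: the ethyl member's reaction forwards together with the 4-fluorophenyl member's backwards.

The step from the gas phase to the conductor-like model of acetonitrile changes the reaction energy of the 4-fluorophenyl member by -0.1 kcal/mol and that of the ethyl member by 0.0 kcal/mol; the difference reads -3.2 kcal/mol in the gas phase and -3.1 kcal/mol in the conductor-like model of acetonitrile and so changes by 0.1 kcal/mol.

From 183 reactions of this class 241 pairs were formed and counted: a pair's difference changes by a median of 0.2 kcal/mol, against 0.1 kcal/mol for a reaction energy alone, both as sizes; in eight pairs out of ten the change is 0.5 kcal/mol or less; a lower member is named in the gas phase in 133 pairs; in the conductor-like model of acetonitrile that member stays lower in 122, gives way in none, and the call is too close in 11; this pair was itself counted.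

For one more pair from the class, the difference in the conductor-like model of acetonitrile can be put equal to the one in the gas phase, a rule that is off by 0.5 kcal/mol or less eight times out of ten; in 122 of the 133 ranked pairs the lower member stays the same; single reaction energies are shifted no more than differences in this class: 0.1 kcal/mol against 0.2 kcal/mol in the median; whether the continuum model is right in itself, these counts do not say.

The rule, applied to this pair, misses by 0.1 kcal/mol, within the 0.5 kcal/mol allowed; in the gas phase as in the conductor-like model of acetonitrile, the lower reaction energy belongs to the ethyl member.

How often such an estimate holds was counted on some computed cases of the class; for further cases it may hold less often.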